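The drawing comes before any claim: `c1(-c2[nH]c(=O)c(cn2)C(OCC)=O)[c:3]([O-:1])c(ccc1)CC=C.[CH3:5][Br:4]>>c1(C(=O)OCC)c([nH]c(-c2cccc([c:3]2[O:1][CH3:5])CC=C)nc1)=O.[Br-:4]`. O1 bears the negative charge and sits on the ring carbon C3. The two ring carbons beside C3 carry an allyl chain and a second ring, which holds two nitrogens and the ester group. C5 is a methyl carbon, and Br4 is its one neighbour that is no hydrogen. Between the two sides O1-C5 forms and C5-Br4 breaks. The drawing shows an SN2 attack on an alkyl halide by an aryloxide. A sceptic asks what "the barrier" of this step refers to. Which kind of energy is meant? From which zero is it counted? Does the number stay put when either choice changes? Those terms have to be fixed before any energy is quoted: numbers mean gas-phase electronic energy, counted from the separate molecules, unless noted. OrbMol v2 (a neural network potential) gave structures and energies. What, then, is the height in the barest kind of energy? The saddle point carries a 13.2 kcal/mol barrier in electronic energy above the separate molecules. Is that the height once vibrations enter? The treatment of low modes after Grimme gives each vibration an entropy between that of a harmonic oscillator and that of a free rotor, nearer the rotor the softer the vibration, while zero-point energy and enthalpy stay harmonic. With that treatment the saddle point carries a 25.5 kcal/mol barrier in free energy (298 K, 1 atm, low modes after Grimme) above the separated molecules. How large is the step between the two kinds? On the scale of free energy, the barrier counted from the separate molecules is 12.3 kcal/mol higher than in electronic energy. And the zero? The two partners offer a second one, and the question of height has to be put again. Counted anew, the saddle point carries a 22.1 kcal/mol barrier in electronic energy above the complex of the two partners. How far apart do the two zeros lie? The electronic barrier is 8.9 kcal/mol higher from the partners' complex than from the separated molecules. One number remains, and the saddle point carries it as a 23.6 kcal/mol barrier in free energy above the complex of the two partners. One starting conformer stands behind the barrier. The potential approximates ωB97M-V/def2-TZVPD.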